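The forecaster could see the structures, the bonds that change, the level, the medium and the question; it could see no number from the calculation. You get the same view: `c1(CNCc2cccc(c2)F)c(ccc2c1oc(-c1[cH:9][cH:7][c:1](cc1OC)OC)c(O)c2=O)O.[CH3:5]>>c1cc2c(=O)c(O)c(oc2c(CNCc2cc(F)ccc2)c1O)C1[CH:9][C@@H:7]([CH3:5])[C:1](=CC=1OC)OC`. The change drawn is an addition of a small carbon radical to a carbon of a six-membered aromatic ring.

What can you read off the drawing? In the substrate C1 bears a methoxy group, and its ring neighbour C7 carries a hydrogen. C9, the next ring atom, carries a hydrogen too. In the product C7 holds both that hydrogen and the carbon of the methyl radical, C5. So C7-C5 forms, while C7-C9 and C1-C7 each drop to a single bond.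

What would you reason from there? The forecaster expected a clearly exothermic step, with a new sigma bond outweighing the loss of the intact ring. It reasoned that the unpaired electron would spread over C9, C1 and the para carbon. Both oxygen-bearing carbons would then carry spin density, and the forecaster thought the oxygen lone pairs should add some stabilization. Would polar effects help? The methyl radical should be mildly nucleophilic, so the forecaster thought the ring would offer it no polar assistance. The forecaster expected slight lone-pair repulsion from the methoxy group on C1 as well. It concluded that these effects should roughly cancel the stabilization. The forecaster guessed a barrier near that of plain benzene, or slightly lower. It expected a long C7-C5 in the transition state, since an early transition state should go with an exothermic addition.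

Now to the calculation. The measure is gas-phase electronic energy, from the separate molecules. Behind both energies and geometries stands OrbMol v2, a neural network potential.

How high is the climb? The computation shows a barrier that comes to 8.9 kcal/mol, and the blind guess of 8.0 kcal/mol for the barrier lies 0.9 kcal/mol under the calculated value. For the overall balance of the step, take a -16.1 kcal/mol reaction energy between the separate, relaxed molecules of the two sides. The barrier rests on one starting conformer.

Turn next to the two ring bonds at C7. The ring shows a C7-C9 separation of 1.38 Å at the reactant end of the path and C1-C7 measuring 1.39 Å at the reactant end of the path. Next come C7-C9 measuring 1.41 Å at the saddle point and C1-C7 measuring 1.42 Å in the transition structure. The same two bonds then show a C7-C9 length of 1.50 Å at the product end and C1-C7 measuring 1.50 Å at the product end.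

And the bond that forms? The optimised structures have C7-C5 of length 1.54 Å at the end of the path, and beside it C7-C5 measuring 2.17 Å at the saddle point. The forecast of 2.30 Å for C7-C5 is 0.13 Å longer than the calculated value. The potential was built to copy ωB97M-V in def2-TZVPD. A correction fitted to DFT on steps of this kind raised the energy of the separated reactants by four tenths of a kcal/mol.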